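Which groups sit on or next to the reacting atoms of `O=C1CC[N+:7](=[CH2:3])[N-:8]1.CO[C:2](C)=[CH2:4]>>CO[C@:2]1(C)[CH2:3][N:7]2CCC(=O)[N:8]2[CH2:4]1`?

The step drawn here, read from left to right, is a 1,3-dipolar cycloaddition of an azomethine imine to an alkene.

In the dipole `[CH2:3]=[N+:7]1CCC(=O)[N-:8]1`, C3 is a methylene carbon joined by a double bond to N7, which carries the formal positive charge. N7 is bonded directly to N8, which carries the formal negative charge and is bonded to a carbonyl carbon. Both nitrogens belong to a five-membered ring, closed by that carbonyl carbon and two methylene carbons. In the alkene `[CH2:4]=[C:2](C)OC`, C2 bears a methoxy group and a methyl group, and C4 is a terminal methylene carbon.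

Which bonds change? C3-C2 forms and N8-C4 forms. C3-N7 drops to a single bond, and C2-C4 drops to a single bond.

What is new in the product `CO[C@:2]1(C)[CH2:3][N:7]2CCC(=O)[N:8]2[CH2:4]1`? A second five-membered ring, made of N7, C3, C2, C4 and N8, shares both nitrogens with the ring already present. C2 is now a stereocentre bonded to C3, C4, the methoxy oxygen and the methyl carbon. N7 and N8 are now neutral.

Both barriers are electronic energies in the gas phase, counted from the separated molecules, on geometries from B3LYP-D3(BJ)/def2-SVP.

Between M06-2X/def2-TZVP and ωB97M-V/def2-TZVP this step's barrier moves by -1.1 kcal/mol: from 20.3 kcal/mol to 19.2 kcal/mol. Computed alike, 339 steps of its class show a median move of -0.7 kcal/mol; eight of ten moves range from -1.2 kcal/mol to -0.1 kcal/mol: this step lies inside that span. The class's median added to the barrier at M06-2X/def2-TZVP estimates the barrier at ωB97M-V/def2-TZVP for a next step computed alike, 0.6 kcal/mol being the allowance: among the steps counted the allowance covered eight of ten or more. By themselves this step's two barriers differ by 1.1 kcal/mol; with the median added the sum reads 19.6 kcal/mol and misses by 0.4 kcal/mol: within the allowance. This step is one of the 339 steps counted.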